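How do I read this step from its structures, and what can I carry over to a further step of its kind?

Start at the drawing, `COC(OC)[C@:5]1(C(F)(F)F)[CH2:1][C:6](=O)[O:4]1>>COC(OC)[C:5](C(F)(F)F)=[O:4].O=[C:6]=[CH2:1]`, where C5 carries a trifluoromethyl group and a dimethoxymethyl group.

As drawn, from left to right, this step is a [2+2] cycloreversion of a beta-lactone to a ketene and a carbonyl compound.

The reactant `COC(OC)[C@:5]1(C(F)(F)F)[CH2:1][C:6](=O)[O:4]1` is a lactone with a four-membered ring. In that ring C5 is bonded to the methylene carbon C1, C1 to the carbonyl carbon C6, C6 to the ring oxygen O4, and O4 to C5. C6 also bears the carbonyl oxygen, and the dimethoxymethyl group is a carbon with two methoxy groups and one hydrogen. One molecule stands on the left, two on the right. The first product, `COC(OC)[C:5](=[O:4])C(F)(F)F`, is a ketone in which O4 is the carbonyl oxygen on C5. The second, `[CH2:1]=[C:6]=O`, is ketene, with C1 as its methylene end and C6 as its central carbon. Two ring bonds break, C1-C5 and O4-C6, and they lie opposite each other in the ring. No bond on the product side joins atoms that were apart in the reactant. C1-C6 rises to a double bond, and C5-O4 rises to a double bond. C5 is a stereocentre in the lactone, and in the ketone it is none.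

Only the level of the energy changes: the geometries are those of B3LYP-D3(BJ)/def2-SVP; electronic energies in the gas phase are used throughout; a reaction energy is the difference between the separate, relaxed molecules of the two sides.

This step's reaction energy reads 34.3 kcal/mol at B3LYP/def2-SVP and 40.0 kcal/mol at B3LYP-D3(BJ)/def2-SVP: the reaction energy shifts by +5.7 kcal/mol.

Among the 167 steps counted for this class, the median shift is +5.4 kcal/mol and eight of ten fall between +3.8 kcal/mol and +6.6 kcal/mol; among those counted, this step lies inside that span.

As to a further step of the class, the estimate of the reaction energy at B3LYP-D3(BJ)/def2-SVP is the value at B3LYP/def2-SVP plus 5.4 kcal/mol, usually to within 1.6 kcal/mol, as far as that span reaches from the median; that margin is on the change of level alone.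

Worked on this step, 34.3 kcal/mol plus 5.4 kcal/mol makes 39.7 kcal/mol, where B3LYP-D3(BJ)/def2-SVP gives 40.0 kcal/mol; 0.3 kcal/mol apart, inside the margin.

How often such an estimate holds was counted on some computed cases of the class; for further cases it may hold less often.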